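Which bonds have to be made and broken in `CO[C:7]1=[C:5](OC)[C@@H:6](F)[C:1]1=O>>CO[C:7](/[C:5](OC)=[CH:6]/F)=[C:1]=O`?

The step drawn here, read from left to right, is an electrocyclic ring opening of a cyclobutenone to a vinylketene.

C1-C6 breaks. No pair of atoms that stood apart on the left is joined on the right. C1-C7 rises to a double bond. C5-C6 rises to a double bond. C7-C5 drops to a single bond.

What is the molecule on the left? It is a four-membered carbon ring that holds a ketone and one carbon-carbon double bond. C1 is the carbonyl carbon. C7 and C5 are the two ends of the ring double bond, and each carries a methoxy group. C6 is the saturated ring carbon, bonded to C5 and C1. It bears fluorine and hydrogen and is drawn as a stereocentre.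

What is the molecule on the right? It is an open chain of four carbons. C1 is the central carbon of the ketene unit, with oxygen on one side and C7 on the other. C6 is the far end of the chain, an alkene carbon bearing the fluorine, and the stereocentre of the left side is gone. Fluorine stands trans to C7 across C5-C6, as drawn.

The geometries come from B3LYP-D3(BJ)/def2-SVP and stay the same at both levels; a reaction energy is the difference between the minima at the two ends of the path; the energies are electronic, in the gas phase.

From M06-2X/def2-TZVP to ωB97M-V/def2-TZVP this step's reaction energy goes from 21.1 kcal/mol to 22.6 kcal/mol; the shift is +1.5 kcal/mol.

Among the 127 steps counted for this class, the median shift is +2.6 kcal/mol, with eight of ten between +2.1 kcal/mol and +3.4 kcal/mol; this step, one of those counted, lies under that span.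

For a further step in this class, the reaction energy at ωB97M-V/def2-TZVP is estimated as the one at M06-2X/def2-TZVP plus 2.6 kcal/mol; the margin is 0.8 kcal/mol, as far as that span reaches from the median; the margin tells how well the one level can stand in for the other in this class, not how accurate either is.

Applied to this step, the rule turns 21.1 kcal/mol into 23.7 kcal/mol (plus 2.6 kcal/mol), against 22.6 kcal/mol at ωB97M-V/def2-TZVP, 1.1 kcal/mol away, outside the margin.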